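The reactant is a three-membered carbon ring. One ring carbon holds an amino group and the nitrogen of a ketenimine chain, the next holds a methyl group and a second amino group, and the remaining ring member is a methylene. The product is an open chain with an amidine unit between two terminal alkene ends.

`C=[C:8]=[N:3][C:5]1(N)[CH2:6][C:4]1(C)[NH2:7]>>C=[C:8](/[N:3]=[C:5](/N)[C:4](C)=[CH2:6])[NH2:7]`

As drawn, C8-N7 forms, while C5-C6 and C4-N7 break. The reacting atoms form a ring of six atoms at the transition state.

The Wiberg bond orders (IAO basis, at B3LYP-D3(BJ)/def2-SVP) of the bonds that change, each at the reactant end of the path, at the transition state and at the product end: C8-N7 0.02, 0.80, 1.10; C5-C6 0.94, 0.51, 0.01; C4-N7 1.03, 0.86, 0.00; C8-N3 2.02, 1.36, 1.10; C5-N3 0.98, 1.28, 1.68; C4-C6 0.96, 1.01, 1.89.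

N7 is the amino nitrogen on the methyl-bearing ring carbon C4, and C8 is the central carbon of the ketenimine chain, joined to a terminal methylene on one side and to the chain nitrogen on the other. For this amino group on its way from one carbon to the other, the calculation finds that of the bonds that form or break, C8-N7, which forms, has come furthest at the transition state, 72% of its change in bond order, and C4-N7, which breaks, least, 16%.

The ring bond C5-C6 joins the methylene to the carbon that carries the ketenimine nitrogen, and it is counted with the two bonds at the amino nitrogen.

A synchronicity of 1 would mean that the bonds that form or break (C8-N7, C5-C6 and C4-N7) have all gone through the same share of their change in bond order at the transition state; it is 0.68, and the bonds that only change their order are not counted in it.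

In e, and in the order given above, the labelled atoms bear these IAO charges, at B3LYP-D3(BJ)/def2-SVP: C8 0.21, 0.20, 0.22; N3 -0.25, -0.43, -0.36; C5 0.20, 0.25, 0.26; C6 -0.29, -0.55, -0.30; C4 0.12, 0.11, 0.00; N7 -0.54, -0.24, -0.51.

N7 bears two hydrogens in both drawings and is bonded to one carbon in each. C6 is the ring methylene of the reactant and the terminal alkene carbon of the product, next to C4 in both. In the computed charges, of the three places it is at the transition state that N7 is most positive: 0.30 e beyond the reactant end of the path, 0.27 e beyond the product end; of the three places it is at the transition state that C6 is most negative: 0.26 e beyond the reactant end of the path, 0.25 e beyond the product end.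

The six labelled atoms run from the ketenimine carbon through the chain nitrogen and the three ring carbons to the amino nitrogen. Across this set, taken together, the labelled atoms bear more charge, whatever its sign, at the transition state than at either end of the path.

As to where the amino nitrogen and the methylene carbon sit with regard to the bonds at C8 and C4, N7 is an end of both C8-N7 and C4-N7; C6 is an end of neither C8-N7 nor C4-N7.

For the passage of the amino group from C4 to C8 with opening of the three-membered ring, the calculation gives a barrier of 34.6 kcal/mol in electronic energy above the minimum at the reactant end of the path at ωB97M-V/def2-TZVP//B3LYP-D3(BJ)/def2-SVP in the gas phase.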